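`COc1ccc([Si:1](C)(C)[CH2:4][C:3]#[N:8])cc1`

Trust only what is drawn. Si1 carries two methyl groups and an aryl ring with a para methoxy group, and its fourth bond goes to the methylene carbon C4. C4 is joined to C3, the carbon of the cyano group, and C3 is bonded to the nitrogen N8. The step as drawn runs `COc1ccc([Si:1](C)(C)[CH2:4][C:3]#[N:8])cc1>>COc1ccc([Si:1](C)(C)[N:8]=[C:3]=[CH2:4])cc1`.

The step drawn here, read from left to right, is a 1,3 shift of silicon from carbon to nitrogen in alpha-silyl nitriles.

What has to change? The new bond is Si1-N8, and Si1-C4 is lost. As drawn, C4-C3 rises to a double bond, and C3-N8 drops from a triple to a double bond.

What should the structures alone lead one to expect? The forecaster reasoned that silicon would readily accept a fifth partner, so the shift should pass through a single transition state in one stage. The forecaster argued that the cyano group would support C4 as its bond to silicon weakened. It reasoned that the drawn product would be less stable than the nitrile, so the transition state should be late. The forecaster expected silicon to engage N8 before it released C4, so Si1-N8 should change ahead of Si1-C4. The forecaster judged the barrier from the uphill step and the help of that fifth partner.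

Now the path, starting from the reactant end. What follows is electronic energy at B3LYP-D3(BJ)/def2-SVP in the gas phase, with each barrier counted from the minimum at the reactant end of the path, wherever nothing else is named. Bond orders are Wiberg bond orders in the IAO basis.

Where does the transition state lie? The transition state lies at 39% of the stretch of the path in which the bonds change. And what do Si1-N8 and Si1-C4 look like at that spot? 39% of the way along the stretch of the path in which the bonds change, the electronic energy at B3LYP-D3(BJ)/def2-SVP in the gas phase lies 54.5 kcal/mol above the minimum at the reactant end of the path; Si1-N8 measures 2.36 Å (bond order 0.18), Si1-C4 measures 2.45 Å (0.23).

How high is the barrier itself? The calculation finds a barrier that comes to 52.2 kcal/mol above the minimum at the reactant end of the path, in electronic energy at ωB97M-V/def2-TZVP//B3LYP-D3(BJ)/def2-SVP in the gas phase. Beside it stands a barrier that comes to 54.5 kcal/mol above the minimum at the reactant end of the path, in electronic energy at B3LYP-D3(BJ)/def2-SVP in the gas phase. The blind forecast of 35.0 kcal/mol for the barrier in electronic energy above the minimum at the reactant end of the path at B3LYP-D3(BJ)/def2-SVP in the gas phase turned out 19.5 kcal/mol too low.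

How far have the bond changes come at that saddle point? The blind forecast that the transition state would be late does not hold: judged by how far the bond changes have come at the transition state, 47% on average (under 40% early, over 60% late), the transition state is central; the per cent of the stretch says where it lies on the way, which is another measure.

Do Si1-N8 and Si1-C4 really change in step? The blind forecast that Si1-N8 would change before Si1-C4 along the path does not hold: along the path Si1-N8 lags behind Si1-C4. For the bond to nitrogen, Si1-N8 reaches half of its change at 54% of the stretch of the path in which the bonds change. For the bond to carbon, Si1-C4 reaches half of its change at 29% of that stretch.

And how many stages does the path have? The blind forecast that the path would run in one stage holds: the path runs in one stage.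

Further along, what remains of Si1-C4, and how close does N8 stand to Si1? 75% of the way along the stretch of the path in which the bonds change, the electronic energy at B3LYP-D3(BJ)/def2-SVP in the gas phase lies 26.9 kcal/mol above the minimum at the reactant end of the path; Si1-N8 measures 1.86 Å (bond order 0.64), Si1-C4 measures 3.02 Å (0.04).

The point at 75% of that stretch is not the path's end: its energy stands 18.8 kcal/mol above the minimum at the product end of the path. The calculation gives a reaction energy of 8.1 kcal/mol between the minima at the two ends of the path, in electronic energy at B3LYP-D3(BJ)/def2-SVP in the gas phase.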